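Look at `C1CC1/[CH:8]=[S+:9]/[O-:6].C[C:4]#[C:3]c1ccoc1>>C[C:4]1=[C:3](c2ccoc2)[O:6][S:9][C@@H:8]1C1CC1` and start with what sits on the reacting atoms: a cyclopropyl group on the one carbon of the sulfine, a furan ring on one end of the alkyne, a methyl group on the other end.

As drawn, from left to right, this step is a 1,3-dipolar cycloaddition of a sulfine (a thiocarbonyl oxide) to an alkyne.

The sulfine `C1CC1/[CH:8]=[S+:9]/[O-:6]` has three reacting atoms joined in a chain. C8 carries the cyclopropyl group and one hydrogen and is double-bonded to S9. S9 is drawn with the positive charge and carries O6, which is drawn with the negative charge. The alkyne `C[C:4]#[C:3]c1ccoc1` offers C4 and C3, joined by a triple bond. C4 carries the methyl group. C3 carries the furan ring, attached through a ring carbon that is not a neighbour of the ring oxygen. The furan and cyclopropyl rings stand beside the reacting atoms, and none of their own bonds changes as drawn.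

Two bonds form. C8 joins C4, so the cyclopropyl-bearing carbon of the sulfine is tied to the methyl-bearing carbon of the alkyne. O6 joins C3, so the oxygen end goes to the furan-bearing carbon. At the saddle point the reacting atoms form a ring of five atoms. C8-S9 drops to a single bond. C4-C3 is a triple bond on the left of the arrow and a double bond on the right. O6-S9 is drawn single on both sides, and the product carries no formal charges.

The product `C[C:4]1=[C:3](c2ccoc2)[O:6][S:9][C@@H:8]1C1CC1` has a new five-membered ring with sulfur and oxygen side by side. C3 now bears O6 and the furan ring, C4 bears the methyl group and C8, and C8 is a stereocentre.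

Barriers from the separated molecules, in electronic energy, in the gas phase, on geometries optimised at B3LYP-D3(BJ)/def2-SVP. Between B3LYP-D3(BJ)/def2-SVP and B3LYP-D3(BJ)/def2-TZVP this step's barrier moves by +7.8 kcal/mol: from 14.0 kcal/mol to 21.8 kcal/mol. Of its class 511 steps are computed alike: for them that move has a median of +8.2 kcal/mol, and eight of ten lie between +6.9 kcal/mol and +9.8 kcal/mol: this step lies inside that span. A next step of this class computed alike: its barrier at B3LYP-D3(BJ)/def2-SVP plus the class's median, give or take 1.6 kcal/mol, is what to expect at B3LYP-D3(BJ)/def2-TZVP: it held in eight of ten or more of these steps. This step's own sum, 22.2 kcal/mol, misses its barrier at B3LYP-D3(BJ)/def2-TZVP by 0.4 kcal/mol: within the allowance.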